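In `CC(C)(c1[c:5]c(N(C(=O)Nc2c3c(cccc3)ccc2)C[CH:2]=[CH2:8])n(CC(=O)N2CCS(CC2)(=O)=O)n1)C>>c12N(C[CH:2][CH2:8][c:5]2c(nn1CC(N1CCS(=O)(=O)CC1)=O)C(C)(C)C)C(=O)Nc1c2ccccc2ccc1`, C5 is the radical centre of a five-membered ring with two adjacent nitrogens. One ring neighbour of C5 carries a tert-butyl group; the other carries the nitrogen that holds the allyl group. That nitrogen also bears a urea carbonyl linked to a naphthyl group. The ring nitrogen next to this carbon bears a methylene joined to an amide carbonyl, whose nitrogen lies in a six-membered ring with a sulfone group. In the allyl group, C2 is the inner alkene carbon and C8 the terminal methylene. The change drawn is an attack of an aryl radical on an allyl group that makes a six-membered ring. The new bond is C8-C5, C8-C2 becomes a single bond, and in the product the unpaired electron sits on C2. No bond breaks. Two questions are open: how far apart are C8 and C5 in the transition state, and how far has C8-C2 changed there? The optimised transition state has C8-C5 of length 2.35 Å at the saddle, set beside C8-C5 at 1.50 Å at the path's end. Across the three structures, the calculation returns a C8-C2 distance of 1.32 Å at the start of the path, C8-C2 at 1.35 Å in the transition state and C8-C2 at 1.50 Å at the path's product end. How high is the barrier to reach this geometry? For the energies, barriers start from the path's first minimum, in gas-phase free energy (298 K, 1 atm, low modes after Grimme). OrbMol v2 (a neural network potential) produced the geometries and energies. This step carries a barrier of 4.5 kcal/mol. And where does the energy of the product lie? The step has a reaction energy of -40.9 kcal/mol, from start to end of the path. One starting conformer lies behind the barrier. The potential imitates ωB97M-V in def2-TZVPD.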